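Look at the board: `C=C[N:4]=[N+:7]=[N-:1].c1cc([C:9]#[CH:6])co1>>C=C[n:4]1[n:7][n:1][cH:6][c:9]1-c1ccoc1`. A vinyl group sits on N4, at one end of the nitrogen chain N4, N7, N1. The furan ring sits on C9, and C6 at the other end of the triple bond carries a hydrogen. Two bonds must form, N4-C9 and N1-C6, so the vinyl group and the furan ring end up on neighbouring ring atoms. As drawn, from left to right, this step is a 1,3-dipolar cycloaddition of an azide to an alkyne.

What should the barrier be? The forecaster reasoned that the vinyl group would make the azide a little more reactive. It judged that the furan ring would be a weak donor on the alkyne. It thought that the frontier-orbital match would be only fair, with no strongly withdrawing group on either partner. The forecaster expected a small penalty from the contact of the vinyl group on N4 with the furan ring on C9. It also reasoned that the step should release a great deal of energy, because two pi bonds would be traded for two sigma bonds.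

So how high is the barrier? Here the level is ωB97M-V/def2-TZVP//B3LYP-D3(BJ)/def2-SVP in the gas phase, energies are told in electronic energy and a barrier is measured from the separated molecules, save where something else is named. The calculation gives a 20.2 kcal/mol barrier at ωB97M-V/def2-TZVP//B3LYP-D3(BJ)/def2-SVP in the gas phase, in electronic energy, above the separated molecules. The blind forecast of 26.0 kcal/mol for the barrier in electronic energy above the separated molecules at ωB97M-V/def2-TZVP//B3LYP-D3(BJ)/def2-SVP in the gas phase came out 5.8 kcal/mol too high.

Now walk through the other kinds of energy. The first stop is a 20.7 kcal/mol barrier at ωB97M-V/def2-TZVP//B3LYP-D3(BJ)/def2-SVP in the gas phase, in electronic energy with zero-point energy, above the separated molecules. Then comes a 20.4 kcal/mol barrier at ωB97M-V/def2-TZVP//B3LYP-D3(BJ)/def2-SVP in the gas phase, in enthalpy, above the separated molecules.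

What is a free energy of activation? It is the climb to the transition state that fixes the rate of the step at a given temperature.

For this kind, the step shows a 32.2 kcal/mol barrier at ωB97M-V/def2-TZVP//B3LYP-D3(BJ)/def2-SVP in the gas phase, in free energy (harmonic, 1 atm), above the separated molecules. The treatment of the low modes brings a 33.4 kcal/mol barrier at ωB97M-V/def2-TZVP//B3LYP-D3(BJ)/def2-SVP in the gas phase, in free energy (low modes after Grimme, 1 atm), above the separated molecules. Move to the other standard state and you read a 31.5 kcal/mol barrier at ωB97M-V/def2-TZVP//B3LYP-D3(BJ)/def2-SVP in the gas phase, in free energy (low modes after Grimme, 1 M), above the separated molecules. Its harmonic counterpart is a 30.3 kcal/mol barrier at ωB97M-V/def2-TZVP//B3LYP-D3(BJ)/def2-SVP in the gas phase, in free energy (harmonic, 1 M), above the separated molecules.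

From where do you count? The count can begin elsewhere. Then you find a 24.2 kcal/mol barrier at ωB97M-V/def2-TZVP//B3LYP-D3(BJ)/def2-SVP in the gas phase, in electronic energy, above the complex of the two partners. The same starting point yields a 26.2 kcal/mol barrier at ωB97M-V/def2-TZVP//B3LYP-D3(BJ)/def2-SVP in the gas phase, in free energy (harmonic, 1 atm), above the complex of the two partners. With the low modes treated as before, you get a 25.4 kcal/mol barrier at ωB97M-V/def2-TZVP//B3LYP-D3(BJ)/def2-SVP in the gas phase, in free energy (low modes after Grimme, 1 atm), above the complex of the two partners. Counted from the complex of the two partners the barrier in electronic energy at B3LYP-D3(BJ)/def2-SVP in the gas phase is 5.3 kcal/mol higher than counted from the separated molecules. One caution: in a basis of this size each partner borrows the other's basis functions once the two are close, which lowers the complex and the transition state by a few kcal/mol against the separated molecules (basis-set superposition).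

Where does the step lead? The step ends with a -67.0 kcal/mol reaction energy at ωB97M-V/def2-TZVP//B3LYP-D3(BJ)/def2-SVP in the gas phase, in electronic energy, between the minima at the two ends of the path. The calculation also holds a -65.0 kcal/mol reaction energy at B3LYP-D3(BJ)/def2-SVP in the gas phase, in electronic energy, between the minima at the two ends of the path. The two sides show a -70.7 kcal/mol reaction energy at ωB97M-V/def2-TZVP//B3LYP-D3(BJ)/def2-SVP in the gas phase, in electronic energy, between the separate, relaxed molecules of the two sides. Concerning where the step lands, the blind forecast of -64.0 kcal/mol for the reaction energy in electronic energy between the separate, relaxed molecules of the two sides at ωB97M-V/def2-TZVP//B3LYP-D3(BJ)/def2-SVP in the gas phase came out 6.7 kcal/mol too high.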